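`C[Si](C)(C)C[C:6](/[CH:7]=[CH:5]\[CH:3]=[CH2:8])=[CH2:1]>>C[Si](C)(C)C[C:6]1=[CH:7][CH:5]=[CH:3][CH2:8][CH2:1]1`

`c1ccc(O[C:6](/[CH:7]=[CH:5]\[CH:3]=[CH2:8])=[CH2:1])cc1>>c1ccc(O[C:6]2=[CH:7][CH:5]=[CH:3][CH2:8][CH2:1]2)cc1`

Each of the two reactions drawn here, read from left to right, is a 6 pi electrocyclic ring closure.

The two structures differ at one position, the substituent on C6: the (trimethylsilyl)methyl member carries there a methylene group joined to a silicon atom that bears three methyl groups, and the phenoxy member carries an oxygen atom joined to a phenyl ring. The rest of each reactant is the same open chain of six carbons, which reads C1, C6, C7, C5, C3, C8, with double bonds at C1-C6, C7-C5 and C3-C8. In both members the two chain ends, each a terminal methylene, become joined: C8-C1 forms, and it is the one new bond. No bond breaks. C6-C1, C5-C7 and C8-C3 drop to single bonds, and C7-C6 and C3-C5 rise to double bonds. The changed group therefore sits on C6, which takes no part in the new bond but is directly attached to C1, one of its two atoms; C6 also belongs to two of the bonds that change between double and single. Each product is a six-membered carbocycle, a cyclohexadiene with two ring double bonds and two ring methylene groups, and the group of its member stands on a doubly bonded ring carbon.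

No lower barrier is named where the two lie within 1.0 kcal/mol; every barrier below is an electronic energy at B3LYP-D3(BJ)/def2-SVP; either member's barrier starts from the reactant at its lowest located minimum; the geometries come from the gas phase for both media.

In the gas phase the barrier is 23.4 kcal/mol for the (trimethylsilyl)methyl member and 26.9 kcal/mol for the phenoxy member: the two lie 3.5 kcal/mol apart, and the (trimethylsilyl)methyl member has the lower barrier.

In a conductor-like polarizable continuum model of acetonitrile the calculation gives 23.7 kcal/mol for the (trimethylsilyl)methyl member and 26.7 kcal/mol for the phenoxy member: the (trimethylsilyl)methyl member has the lower barrier, by 3.0 kcal/mol.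

The change from the gas phase to the conductor-like model of acetonitrile moves the (trimethylsilyl)methyl member's barrier by +0.3 kcal/mol and the phenoxy member's by -0.2 kcal/mol; the gap between the two, counted as the phenoxy member's barrier less the (trimethylsilyl)methyl member's, changes from +3.5 kcal/mol to +3.0 kcal/mol, by 0.5 kcal/mol.

With 108 pairs of 88 reactions of this class counted, the median size of a barrier's move is 0.2 kcal/mol, that of a gap's move 0.2 kcal/mol; 0.5 kcal/mol or less is the move of eight gaps in ten; of the 74 pairs whose gap is called in the gas phase, the order in the conductor-like model of acetonitrile is the same in 67, the reverse in none and too close to call in 7; this pair is among those counted.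

With a further pair of the class in view, the gap in the conductor-like model of acetonitrile is estimated as the gap in the gas phase, plus or minus 0.5 kcal/mol in eight cases of ten; a barrier's own median move, 0.2 kcal/mol, does not exceed a gap's 0.2 kcal/mol; these numbers are on the change of medium alone, not on how true the continuum model is.

This pair's gap moves by 0.5 kcal/mol, within the allowance of 0.5 kcal/mol; the pair's order holds: the (trimethylsilyl)methyl member has the lower barrier in the gas phase and in the conductor-like model of acetonitrile.

How often such an estimate holds was counted on some computed cases of the class; for further cases it may hold less often.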